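Look at the ring as it is drawn, `c1cn[n:2][cH:7]c1`. You see a six-membered ring with two nitrogen atoms side by side. N2 is one of them, and its other ring neighbour is the carbon C7, which carries the hydrogen H7. On the far side of N2 sits the second nitrogen; on the far side of C7 the ring goes on with carbon atoms that each bear a hydrogen. Now look at the product, `c1[cH+]c[c-:7][nH:2]n1`. The former H7 stands on N2, C7 is drawn with a negative formal charge, and a carbon further round the ring is drawn with a positive one. What has to happen? C7-H7 breaks and N2-H7 forms, and nothing from outside takes part: the hydrogen steps from one ring atom to its direct neighbour.

What would you say with only these drawings before you? The forecaster pictured H7 crossing over through an arrangement of three atoms, in which it should overlap poorly with either partner. The forecaster reasoned that such a shift would be costly, and it reasoned that the charge-separated product should lie high above the ring it came from. The forecaster concluded that these two costs together would make up the barrier. Since the step would run upward in energy, the forecaster expected a late transition state. The forecaster thought that H7 would leave the carbon before finding good overlap at nitrogen, so it expected C7-H7 to change before N2-H7. The forecaster assumed a single migration over one saddle, so the path should run in one stage.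

Now walk along the computed path with me. Two conventions before we start: energies are given in electronic energy at B3LYP-D3(BJ)/def2-SVP in the gas phase, unless something else is named, and a barrier is counted from the minimum at the reactant end of the path, and bond orders are Wiberg bond orders in the IAO basis. Where does H7 stand on the way up, and what has been paid by then? In the calculation, at 24% of the stretch of the path in which the bonds change the electronic energy at B3LYP-D3(BJ)/def2-SVP in the gas phase is 69.3 kcal/mol above the minimum at the reactant end of the path, with N2-H7 at 1.38 Å (bond order 0.15), C7-H7 at 1.23 Å (0.74). Keep your eye on the same two distances and ask where the top of the hill is: the transition state lies at 54% of the stretch of the path in which the bonds change. On that position, the blind forecast that the transition state would be late does not hold: judged by how far the bond changes have come, the transition state is central.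

How high is the top? The path's own answer is a barrier in electronic energy above the minimum at the reactant end of the path at B3LYP-D3(BJ)/def2-SVP in the gas phase that comes to 83.2 kcal/mol. A second energy evaluation on the same geometries yields a barrier in electronic energy above the minimum at the reactant end of the path at ωB97M-V/def2-TZVP//B3LYP-D3(BJ)/def2-SVP in the gas phase that comes to 84.1 kcal/mol. The blind forecast of 70.0 kcal/mol for the barrier in electronic energy above the minimum at the reactant end of the path at B3LYP-D3(BJ)/def2-SVP in the gas phase came out 13.2 kcal/mol too low.

Pass over the saddle and look again at where H7 sits between its two partners. On the far side, at 69% of the stretch of the path in which the bonds change the electronic energy at B3LYP-D3(BJ)/def2-SVP in the gas phase is 79.2 kcal/mol above the minimum at the reactant end of the path, with N2-H7 at 1.13 Å (bond order 0.63), C7-H7 at 1.47 Å (0.22).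

Do the two bonds trade places one by one? The midpoints speak here: C7-H7 is half changed at 48% of the stretch of the path in which the bonds change, and N2-H7 is half changed at 53% of that stretch. Turning to the sequence: the blind forecast that C7-H7 would change before N2-H7 along the path stays open: the calculation does not settle it. And for the shape of the whole journey, the forecast that the path would run in one stage holds: along the path the bonds change in one stage.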